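`C[Si](C)(C)O[C@H:8]([O:4][CH:9]=[CH2:5])[CH:1]=[CH2:6]>>C[Si](C)(C)O/[CH:8]=[CH:1]/[CH2:6][CH2:5][CH:9]=[O:4]`

`C1CC1[C@@H:8]([O:4][CH:9]=[CH2:5])[CH:1]=[CH2:6]>>C1CC1/[CH:8]=[CH:1]/[CH2:6][CH2:5][CH:9]=[O:4]`

Each of the two reactions drawn here, read from left to right, is a Claisen-type [3,3]-sigmatropic rearrangement of an allyl vinyl or allyl aryl ether, sulfide or amine.

Both reactants share the same chain of six reacting atoms. C6 and C1 make up a vinyl group on C8, C8 is bonded to O4, and O4 carries a second vinyl group, made up of C9 and its methylene end C5. In both reactions, C5-C6 forms and O4-C8 breaks. C1-C6 drops to a single bond, as does C5-C9, while C8-C1 rises to a double bond, as does C9-O4. The one group that is changed sits on C8, an atom that loses a bond. In the trimethylsiloxy member, C8 carries an oxygen atom bonded to a silicon atom with three methyl groups, so C8 bears two oxygen atoms in that reactant. In the cyclopropyl member, C8 carries a three-membered carbon ring, attached through one of the ring carbons. Each product is an open-chain aldehyde, in which the carbonyl carbon C9 is linked through C5 and C6 to the alkene carbon C1. The varied group remains on C8, the other alkene carbon, which makes the trimethylsiloxy member's product a silyl enol ether as well as an aldehyde.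

Both members' barriers are counted from the reactant at its lowest located minimum; electronic energy and the gas phase hold for every barrier here; at 1.0 kcal/mol or less a gap counts as too close to call; no structure is optimised anew for either level: the geometries are those of B3LYP-D3(BJ)/def2-SVP.

At M06-2X/def2-TZVP, the trimethylsiloxy member has a barrier of 29.4 kcal/mol and the cyclopropyl member one of 31.3 kcal/mol; the trimethylsiloxy member's is the lower by 1.9 kcal/mol.

The trimethylsiloxy member comes to a barrier of 28.4 kcal/mol at ωB97M-V/def2-TZVP, the cyclopropyl member to one of 30.2 kcal/mol; the gap is 1.8 kcal/mol, and the lower barrier is the trimethylsiloxy member's.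

With the change of level the trimethylsiloxy member's barrier moves by -1.0 kcal/mol and the cyclopropyl member's by -1.1 kcal/mol; with its sign, as the cyclopropyl member's barrier less the trimethylsiloxy member's, the gap reads +1.9 kcal/mol and then +1.8 kcal/mol: a move of 0.1 kcal/mol.

Taking the counted pairs of the class together, 1,459 pairs of 1,490 reactions, barriers move by 1.2 kcal/mol in the median, gaps by 0.2 kcal/mol, each taken without its sign; in eight of ten pairs the gap moves by 0.4 kcal/mol at most; where the gap is called at M06-2X/def2-TZVP, in 820 pairs, the order holds at ωB97M-V/def2-TZVP in 753, turns in none and is too close to call in 67; this pair is among those counted.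

Where a further pair of the class comes in, the gap at ωB97M-V/def2-TZVP is usually found within 0.4 kcal/mol of the gap at M06-2X/def2-TZVP; against a gap's 0.2 kcal/mol, a barrier's own median move is 1.2 kcal/mol: twice as much or more; what is counted is how the change of level carries through a pair, not the error of either level.

With 0.1 kcal/mol, the move of this pair's gap lies within the 0.4 kcal/mol that eight of ten keep; and the order stands: the lower barrier is the trimethylsiloxy member's at M06-2X/def2-TZVP and at ωB97M-V/def2-TZVP.

How often such an estimate holds was counted on some computed cases of the class; for further cases it may hold less often.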